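`O=[S:3]1(=O)[CH2:4][CH:7]=[C:5](c2ccccc2F)[CH2:6]1`

The bonds that have to be broken are C4-S3 and C6-S3, the two links between sulfur and carbon in the step `O=[S:3]1(=O)[CH2:4][CH:7]=[C:5](c2ccccc2F)[CH2:6]1>>O=[S:3]=O.Fc1ccccc1[C:5]([CH:7]=[CH2:4])=[CH2:6]`. The step drawn here, read from left to right, is a cheletropic loss of sulfur dioxide from a 3-sulfolene to a diene.

Start on the left. The reactant `O=[S:3]1(=O)[CH2:4][CH:7]=[C:5](c2ccccc2F)[CH2:6]1` is a ring of five atoms, and going round it one meets S3, C4, C7, C5 and C6, with C6 closing back onto S3. S3 carries two doubly bonded oxygens and is joined to two methylene carbons, C4 and C6. C7 and C5 share the one carbon-carbon double bond of the ring. C7 carries a single hydrogen. C5 carries a fluorophenyl group, a benzene ring joined to C5 through one ring carbon, with the fluorine on the ring carbon right next to that point of attachment. This group is the one substituent on the four carbons of the five-membered ring.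

Now the right side, where there are two molecules. The smaller one, `O=[S:3]=O`, is sulfur dioxide: S3 with its two oxygens and no carbon attached. The other is the diene `[CH2:4]=[CH:7][C:5](=[CH2:6])c1ccccc1F`, an open chain of the four carbons C4, C7, C5 and C6 in that order. These four carbons stay linked in one chain from left to right, and no bond forms between atoms that were apart.

What changes in the chain can be read off the drawings. C4-C7 rises to a double bond. C5-C6 rises to a double bond. C7-C5 drops to a single bond. C4 and C6 end up as the two methylene ends of the diene, and C7 and C5 as its two inner carbons. C7 keeps its hydrogen, and C5 keeps the fluorophenyl group, whose own ring and fluorine are untouched by the bonds that change.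

The two bonds to sulfur differ in their surroundings as drawn. C4 has the hydrogen-bearing C7 as its neighbour in the chain, whereas C6 has C5, the carbon with the fluorophenyl group.

At B3LYP-D3(BJ)/def2-SVP in the gas phase: electronic energies, counted from the minimum at the reactant end of the path; a bond's progress is the share made of its change in Wiberg bond order between the path's two ends. The barrier comes to 20.2 kcal/mol, the reaction energy to +3.0 kcal/mol. At the saddle point C4-S3 measures 2.44 Å (bond order 0.28) and C6-S3 measures 2.17 Å (bond order 0.43). The 408 steps of its class, computed alike, have a median of 54% for how far the two breaking bonds have come at the saddle point, and eight of ten lie between 50% and 58%; here it is 54% on the mean: this step lies inside that span. Of these steps the half with a reaction energy of +1.1 kcal/mol or under has its saddle points at a median of 54%, the other half at 55%: within a point of each other: in this class the two halves do not part; this step is of the half with the higher reaction energies. Three classes computed alike, in the order of their median reaction energies, each with that median and with the median of how far the bonds have come at its saddle points: a 1,3-dipolar cycloaddition of a nitrile sulfide to an alkene, 410 steps: -33.6 kcal/mol, 27%; a transfer of two hydrogens from an amine borane to a carbonyl group, 97 steps: -15.3 kcal/mol, 38%; this step's class, 408 steps: +1.1 kcal/mol, 54%. A next step of this step's class has 4 points to allow for around the class's median: eight of ten or more of its steps keep within that. B3LYP-D3(BJ)/def2-SVP puts this step's barrier too low: on the same geometries ωB97M-V/def2-TZVP gives 34.0 kcal/mol. For steps of this kind ωB97M-V/def2-TZVP puts the reaction energy about 13 kcal/mol higher than B3LYP-D3(BJ)/def2-SVP does, which would make it about +16 kcal/mol for this step. At ωB97M-V/def2-TZVP the median reaction energy for this step's class would be about +14 kcal/mol in place of +1.1 kcal/mol. At ωB97M-V/def2-TZVP the median reaction energy for the 1,3-dipolar cycloaddition of a nitrile sulfide to an alkene would be about -44 kcal/mol in place of -33.6 kcal/mol.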